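How high is the barrier of this azide and alkyne step, and how far does the number differ from one level of theory to another?

Let us begin with the drawing and leave the energies for a moment: `CS(=O)(=O)[N:2]=[N+:9]=[N-:3].CCOC(=O)[C:8]#[CH:7]>>CCOC(=O)[c:8]1[n:3][n:9][n:2](S(C)(=O)=O)[cH:7]1`. On the azide, N2 carries the methylsulfonyl group, N9 stands in the middle of the chain with the formal positive charge, and N3 is the free end with the formal negative charge. On the alkyne, C8 carries the ethyl ester group and C7 carries a hydrogen. The nitrogen bearing the sulfonyl group meets the carbon bearing the hydrogen, and the free end of the azide meets the carbon bearing the ester. Two bonds form, N2-C7 and N3-C8, and the product has a five-membered ring of C7, C8, N3, N9 and N2.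

As drawn, from left to right, this step is a 1,3-dipolar cycloaddition of an azide to an alkyne.

At the saddle point of this step, the reacting atoms form a ring of five atoms. That structure and the minima on both sides were optimised at B3LYP-D3(BJ)/def2-SVP. Every other level here is a single point on those geometries. Two questions are open. How high is the barrier at each level? And how far does each level's number lie from that of the geometry's own level?

The setting, unless another is named: electronic energy, B3LYP-D3(BJ)/def2-SVP, the gas phase, with a barrier measured from the separated molecules.

For the geometry's own level, the calculation gives a barrier of 12.2 kcal/mol at B3LYP-D3(BJ)/def2-SVP in the gas phase, in electronic energy, above the separated molecules. Now the single points, one level at a time. The first of them brings a barrier of 20.4 kcal/mol at M06-2X/def2-TZVP//B3LYP-D3(BJ)/def2-SVP in the gas phase, in electronic energy, above the separated molecules. The second brings a barrier of 15.1 kcal/mol at PBE0-D3(BJ)/def2-TZVP//B3LYP-D3(BJ)/def2-SVP in the gas phase, in electronic energy, above the separated molecules. The third comes out as a barrier of 17.9 kcal/mol at ωB97M-V/def2-TZVP//B3LYP-D3(BJ)/def2-SVP in the gas phase, in electronic energy, above the separated molecules. The remaining two single points use one functional with two basis sets. With the first of these sets, the result is a barrier of 17.5 kcal/mol at ωB97X-D/6-311+G(d,p)//B3LYP-D3(BJ)/def2-SVP in the gas phase, in electronic energy, above the separated molecules. With the second, the result is a barrier of 16.4 kcal/mol at ωB97X-D/def2-SVP//B3LYP-D3(BJ)/def2-SVP in the gas phase, in electronic energy, above the separated molecules.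

Now the two ends of the path: what lies between the separate molecules and the product? The geometry's own level yields a -71.9 kcal/mol reaction energy at B3LYP-D3(BJ)/def2-SVP in the gas phase, in electronic energy, between the separate, relaxed molecules of the two sides. In the sequence used for the barriers, the single points begin with a -67.4 kcal/mol reaction energy at M06-2X/def2-TZVP//B3LYP-D3(BJ)/def2-SVP in the gas phase, in electronic energy, between the separate, relaxed molecules of the two sides. Next comes a -73.8 kcal/mol reaction energy at PBE0-D3(BJ)/def2-TZVP//B3LYP-D3(BJ)/def2-SVP in the gas phase, in electronic energy, between the separate, relaxed molecules of the two sides. The third entry is a -70.5 kcal/mol reaction energy at ωB97M-V/def2-TZVP//B3LYP-D3(BJ)/def2-SVP in the gas phase, in electronic energy, between the separate, relaxed molecules of the two sides. The pair sharing a functional closes the series, with a -72.3 kcal/mol reaction energy at ωB97X-D/6-311+G(d,p)//B3LYP-D3(BJ)/def2-SVP in the gas phase, in electronic energy, between the separate, relaxed molecules of the two sides. Its partner stands at a -78.5 kcal/mol reaction energy at ωB97X-D/def2-SVP//B3LYP-D3(BJ)/def2-SVP in the gas phase, in electronic energy, between the separate, relaxed molecules of the two sides.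

That leaves the second question, taken in the same sequence. For the first single point, in electronic energy in the gas phase, the change from B3LYP-D3(BJ)/def2-SVP to M06-2X/def2-TZVP//B3LYP-D3(BJ)/def2-SVP raises the barrier, counted from the separated molecules, by 8.2 kcal/mol. For the second, in electronic energy in the gas phase, the change from B3LYP-D3(BJ)/def2-SVP to PBE0-D3(BJ)/def2-TZVP//B3LYP-D3(BJ)/def2-SVP raises the barrier, counted from the separated molecules, by 2.9 kcal/mol. For the third, in electronic energy in the gas phase, the change from B3LYP-D3(BJ)/def2-SVP to ωB97M-V/def2-TZVP//B3LYP-D3(BJ)/def2-SVP raises the barrier, counted from the separated molecules, by 5.7 kcal/mol. Then the pair remains. For the first of the pair, in electronic energy in the gas phase, the change from B3LYP-D3(BJ)/def2-SVP to ωB97X-D/6-311+G(d,p)//B3LYP-D3(BJ)/def2-SVP raises the barrier, counted from the separated molecules, by 5.3 kcal/mol. For its partner, in electronic energy in the gas phase, the change from B3LYP-D3(BJ)/def2-SVP to ωB97X-D/def2-SVP//B3LYP-D3(BJ)/def2-SVP raises the barrier, counted from the separated molecules, by 4.2 kcal/mol.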